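`C=[C:4]1C[CH:6]1[C:7](N)=[O:1]`

An amide group sits on C6 and a terminal methylene is double-bonded to C4, and these two carbons are neighbours in the same three-membered ring: `C=[C:4]1C[CH:6]1[C:7](N)=[O:1]>>C=[C:4]1C[CH:6]=[C:7](N)[O:1]1`. Its class: steps of two public data sets, computed anew, in which bonds between the same elements form, break and change their order in the same pattern.

The reactant is a methylenecyclopropane carrying an unsubstituted amide. The three ring atoms are C4, C6 and an unlabelled methylene carbon that links the two a second way round. C6 carries one hydrogen, and the ring methylene carries two. C4 carries no hydrogen: its bonds go to the two other ring carbons and, by the double bond, to the terminal methylene. C7 is the amide carbon, bonded to C6, to the nitrogen of the amino group and, by a double bond, to the oxygen O1.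

Nothing is added or lost here: reactant and product are isomers, and one molecule rearranges. The changes all lie among C4, C6, C7 and O1. The ring bond C4-C6 breaks. A new bond, C4-O1, forms. C7-O1 drops to a single bond, and C7-C6 rises to a double bond. No hydrogen changes its place, and the amino group stays on its carbon. At the saddle point the reacting atoms C4, C6, C7 and O1 form a ring of four atoms.

What is new in the product is a five-membered ring with oxygen in it, in place of the three-membered ring. C4 now bears O1 beside its terminal methylene, and C7 bears O1 and the amino group.

Barriers from the minimum at the reactant end of the path, in electronic energy, in the gas phase, on geometries optimised at B3LYP-D3(BJ)/def2-SVP. -0.5 kcal/mol: by so much this step's barrier moves from B3LYP/def2-SVP, 56.1 kcal/mol, to B3LYP-D3(BJ)/def2-SVP, 55.6 kcal/mol. In its class, 241 steps computed alike, the same change comes to +0.3 kcal/mol in the median and to between -0.4 kcal/mol and +0.7 kcal/mol in eight of ten: this step lies under the lower end of that span. A small median move, +0.3 kcal/mol: what counts on a next step of this class computed alike is the allowance, 0.7 kcal/mol around the barrier at B3LYP/def2-SVP with the median added: it held in eight of ten or more of these steps. On this step itself 56.1 kcal/mol with the median added gives 56.4 kcal/mol, 0.8 kcal/mol from the 55.6 kcal/mol at B3LYP-D3(BJ)/def2-SVP: outside that allowance; without the median added the miss is 0.5 kcal/mol; this step is itself among the 241 steps counted.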